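Student: When somebody quotes the barrier of this cycloaddition, which number do they mean?

Tutor: Let us start with the two molecules as drawn. In `CC[N+:6](=[CH2:2])[O-:3]` the atoms C2, N6 and O3 stand in a row. C2 is a methylene end, N6 carries an ethyl group and a formal positive charge, and O3 carries the formal negative charge. In `O=C(C(F)(F)F)[CH:8]=[CH2:1]` the double bond runs between C8 and C1. C1 is a methylene end, and C8 bears the carbonyl group, which holds a trifluoromethyl group on its other side. In the product `CC[N:6]1[CH2:2][C@@H:8](C(=O)C(F)(F)F)[CH2:1][O:3]1` the new bonds are C2-C8 and O3-C1. The reacting atoms form a ring of five atoms at the transition state, whose shape is endo, with the ketone's carbonyl group s-cis to the reacting C8-C1 double bond.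

Now, what would one say with only the structures at hand? The forecaster reasoned that a dipole with a bare carbon end and only a small group on nitrogen would be open at both ends and very reactive. It reasoned that the trifluoromethyl ketone would pull density out of the double bond and leave C1 the carbon most in want of electrons. The forecaster thought that O3 meeting C1 would suit the charges of both partners. A low but positive barrier was therefore expected. For the reaction energy, the forecaster argued that trading two pi bonds for two sigma bonds should release much energy, and that the lost charge separation should add to this.

Before any energy comes the convention: what follows is electronic energy at ωB97M-V/def2-TZVP on geometries from B3LYP-D3(BJ)/def2-SVP in the gas phase wherever nothing else is named, with each barrier counted from the separated molecules. For this saddle point the calculation finds a -0.4 kcal/mol barrier in electronic energy above the separated molecules at ωB97M-V/def2-TZVP//B3LYP-D3(BJ)/def2-SVP in the gas phase. On the height of that saddle point, the blind forecast of 9.5 kcal/mol for the barrier in electronic energy above the separated molecules at ωB97M-V/def2-TZVP//B3LYP-D3(BJ)/def2-SVP in the gas phase came out 9.9 kcal/mol too high. The product side has a reaction energy of -32.4 kcal/mol in electronic energy between the separate, relaxed molecules of the two sides at ωB97M-V/def2-TZVP//B3LYP-D3(BJ)/def2-SVP in the gas phase. The blind forecast of -39.0 kcal/mol for the reaction energy in electronic energy between the separate, relaxed molecules of the two sides at ωB97M-V/def2-TZVP//B3LYP-D3(BJ)/def2-SVP in the gas phase came out 6.6 kcal/mol too low.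

Here your question gets its answer, one saddle point with several numbers. With the saddle point and the minima on both sides kept as optimised at B3LYP-D3(BJ)/def2-SVP, the barrier in electronic energy above the separated molecules in the gas phase comes to -4.9 kcal/mol at B3LYP-D3(BJ)/def2-SVP, 3.4 kcal/mol at B3LYP/6-31G(d), -2.2 kcal/mol at PBE0-D3(BJ)/def2-TZVP, -3.3 kcal/mol at ωB97X-D/def2-SVP and -0.4 kcal/mol at ωB97M-V/def2-TZVP. Each can be set against the geometry's own level. Going from B3LYP-D3(BJ)/def2-SVP to B3LYP/6-31G(d)//B3LYP-D3(BJ)/def2-SVP, in electronic energy in the gas phase, raises the barrier, counted from the separated molecules, by 8.3 kcal/mol. Going from B3LYP-D3(BJ)/def2-SVP to PBE0-D3(BJ)/def2-TZVP//B3LYP-D3(BJ)/def2-SVP, in electronic energy in the gas phase, raises the barrier, counted from the separated molecules, by 2.7 kcal/mol. Going from B3LYP-D3(BJ)/def2-SVP to ωB97X-D/def2-SVP//B3LYP-D3(BJ)/def2-SVP, in electronic energy in the gas phase, raises the barrier, counted from the separated molecules, by 1.6 kcal/mol.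

The medium comes last. For acetonitrile, going from the gas phase to a conductor-like polarizable continuum model of acetonitrile at B3LYP-D3(BJ)/def2-SVP, in electronic energy, raises the barrier, counted from the separated molecules, by 2.7 kcal/mol, and going from the gas phase to the SMD (solvation model based on density) continuum model of acetonitrile at B3LYP-D3(BJ)/def2-SVP, in electronic energy, raises the barrier, counted from the separated molecules, by 1.6 kcal/mol. For toluene, going from the gas phase to a conductor-like polarizable continuum model of toluene at B3LYP-D3(BJ)/def2-SVP, in electronic energy, raises the barrier, counted from the separated molecules, by 1.4 kcal/mol, and going from the gas phase to the SMD (solvation model based on density) continuum model of toluene at B3LYP-D3(BJ)/def2-SVP, in electronic energy, raises the barrier, counted from the separated molecules, by 1.2 kcal/mol.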